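Bonds to make in `CC(=O)/[CH:7]=[S+:8]/[O-:6].CC(C)(C)[C:5]#[CH:3]>>CC(=O)[C@H:7]1[S:8][O:6][C:5](C(C)(C)C)=[CH:3]1`: C7-C3 and O6-C5. The step drawn here, read from left to right, is a 1,3-dipolar cycloaddition of a sulfine (a thiocarbonyl oxide) to an alkyne. This sulfine has two forms, and this step starts from the one with the larger group on carbon across from the oxygen; its barrier and reaction energy count from that form alone. Partner A is `CC(=O)/[CH:7]=[S+:8]/[O-:6]`, which bears O6, C7 and S8, and partner B is `[CH:3]#[C:5]C(C)(C)C`, which bears C3 and C5.

Reading the drawing: C7 carries the acetyl group and one hydrogen and is double-bonded to S8. S8 holds O6, with a formal plus on S8 and a formal minus on O6. On partner B, C3 is the terminal carbon with its hydrogen, and C5 carries the tert-butyl group. With C7-C3 and O6-C5 in place, a five-membered ring closes through C7, S8, O6, C5 and C3. As drawn, C7-S8 drops to a single bond and C3-C5 goes from triple to double. The product has no formal charges left on S8 and O6.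

Open questions. Is there an intermediate on the way? How far has each new bond come at the saddle point? Which partner gives electrons, and what does it cost to bend each partner into shape?

The path has a single stage. At the transition state the reacting atoms form a ring of five atoms. The optimised saddle point has 2.11 Å for C7-C3 and 2.33 Å for O6-C5 at the transition state. The ring at the other end of the path has C7-C3 measuring 1.51 Å at the product end of the path and O6-C5 measuring 1.36 Å.

Now for progress along the path: by bond order is meant the Wiberg bond order in the IAO basis, by charge the IAO charge, at B3LYP-D3(BJ)/def2-SVP. The two new bonds show a bond order of 0.38 for C7-C3 at the transition state and a bond order of 0.24 for O6-C5. The bonds already present carry a bond order of 1.28 for C7-S8, a bond order of 2.46 for C3-C5 and a bond order of 1.17 for S8-O6. Along the path O6-C5 lags behind C7-C3. C7-C3 stands at 38% of its change in bond order at the transition state, and O6-C5 stands at 23% of its change in bond order. The saddle point is early, and on average the two forming bonds stand at 30% of their change in bond order at the transition state.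

Which way do the electrons go? Partner B has given up 0.12 e of charge at the transition state, and partner A has taken up 0.12 e of charge at the transition state.

On to energies: unless something else is named, an energy here is a free energy (low modes after Grimme, 1 atm) at ωB97M-V/def2-TZVP on geometries from B3LYP-D3(BJ)/def2-SVP in the gas phase and a barrier is counted from the complex of the two partners. For the frontier orbitals, the gap from the HOMO of partner B to the LUMO of partner A at B3LYP-D3(BJ)/def2-SVP, 3.9 eV, is smaller than the gap from the HOMO of partner A to the LUMO of partner B at B3LYP-D3(BJ)/def2-SVP, 8.8 eV.

How high is the climb? The calculation arrives at a 25.7 kcal/mol barrier at ωB97M-V/def2-TZVP//B3LYP-D3(BJ)/def2-SVP in the gas phase, in free energy (low modes after Grimme, 1 atm), above the complex of the two partners.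

What does the bending cost each partner? The electronic distortion energy of partner A at B3LYP-D3(BJ)/def2-SVP in the gas phase, 13.4 kcal/mol, is larger than that of partner B, 10.1 kcal/mol. The 13.4 kcal/mol of electronic energy to distort partner A, the 10.1 kcal/mol of electronic energy to distort partner B and the electronic interaction energy of -14.5 kcal/mol between them add up to the barrier of 9.0 kcal/mol in electronic energy above the separated molecules at B3LYP-D3(BJ)/def2-SVP in the gas phase.

Where does the step end? The path closes with a reaction energy of -45.6 kcal/mol at ωB97M-V/def2-TZVP//B3LYP-D3(BJ)/def2-SVP in the gas phase, in free energy (low modes after Grimme, 1 atm), between the minima at the two ends of the path.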